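`N/[C:8](O[CH:4]=[O:2])=[CH:9]\O`

The bonds to be made and broken here are read from the atom labels on C8, C9, C4 and O2 in `N/[C:8](O[CH:4]=[O:2])=[CH:9]\O>>N[C@:8]12O[C@H:4]1[O:2][C@@H:9]2O`. A class here gathers steps in which the same bonds change; in this step a carbon-carbon bond forms, a carbon-oxygen bond forms, a carbon-carbon double bond becomes a single bond and a carbon-oxygen double bond becomes a single bond; its fellow members are steps that start from one molecule, from a public data set, recomputed here. In the steps of one class the same bonds change and the same ones share an atom; the members have at most 9 non-hydrogen atoms. Two bonds form in this step, C8-C4 and C9-O2. No bond breaks: C8-C9 drops to a single bond and C4-O2 drops to a single bond. The reactant is an open-chain formate ester. C8 and C9 are joined by a double bond, with an amino group and the ester oxygen on C8 and a hydrogen and a hydroxyl group on C9. The amino and hydroxyl groups stand cis across that double bond. The ester oxygen is bonded to C4, the formyl carbon, which bears one hydrogen and is doubly bonded to O2. At the saddle point the reacting atoms form a ring of four atoms. The product is bicyclic: a new four-membered ring of C8, C4, O2 and C9 shares the new C8-C4 bond with a new three-membered ring of C8, C4 and the former ester oxygen. C8 now bears the amino group, that ring oxygen, C4 and C9. C4 bears a hydrogen and two oxygens, and C9 bears O2, a hydrogen and the hydroxyl group. On geometries from B3LYP-D3(BJ)/def2-SVP throughout: electronic energies in the gas phase, with barriers from the minimum at the reactant end of the path. 69.1 kcal/mol at B3LYP-D3(BJ)/def2-SVP, 65.0 kcal/mol at ωB97M-V/def2-TZVP: this step's barrier moves by -4.1 kcal/mol between the two. Among the 118 steps of its class computed alike the median move is -2.7 kcal/mol; between -4.7 kcal/mol and -1.2 kcal/mol lie eight of ten: this step lies inside that span. Take the barrier at B3LYP-D3(BJ)/def2-SVP of a next step computed alike and add the median of its class; the barrier at ωB97M-V/def2-TZVP should lie within 2.0 kcal/mol of that: eight of ten or more of the counted steps lay inside. This step's own barriers, 69.1 kcal/mol at B3LYP-D3(BJ)/def2-SVP and 65.0 kcal/mol at ωB97M-V/def2-TZVP, differ by 4.1 kcal/mol; adding the median gives 66.4 kcal/mol and leaves 1.4 kcal/mol: within the allowance. This step belongs to the 118 steps counted.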